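The question is how high the barrier of the step `C/[C:8](=[CH:10]/[CH:11]=[CH:9]\[CH:6]=[CH2:1])[CH2:5]c1ccccc1>>C[C:8](/[CH:10]=[CH:11]\[CH:9]=[CH:6]/[CH3:1])=[CH:5]\c1ccccc1` stands, and what that figure depends on.

C5 is a methylene carbon that bears the phenyl ring and H5, and it is bonded to C8. C8 bears a methyl group. From C8 the chain runs through C10, C11, C9 and C6 to the methylene end C1. As drawn, H5-C5 breaks and H5-C1 forms. Each of C5-C8, C10-C11 and C9-C6 rises to a double bond, and each of C8-C10, C11-C9 and C6-C1 drops to a single bond.

As drawn, from left to right, this step is a [1,7]-sigmatropic hydrogen shift.

From these structures one would expect the phenyl ring on C5 to lower the barrier against an unsubstituted triene. The forecaster reasoned that the benzylic carbon could carry partial radical or anionic character. The methyl on C8 should add a little further stabilization. The forecaster expected a barrier somewhat below that of simple triene shifts. The forecaster thought the phenyl ring would gain conjugation with the new double bond. It reasoned that trading a terminal alkene for an internal one should help as well. The reaction should then be moderately exothermic.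

What follows is electronic energy at ωB97M-V/def2-TZVP on geometries from B3LYP-D3(BJ)/def2-SVP in the gas phase wherever nothing else is named, with each barrier counted from the reactant at its lowest located minimum.

The calculation gives a barrier of 28.5 kcal/mol in electronic energy above the reactant at its lowest located minimum at ωB97M-V/def2-TZVP//B3LYP-D3(BJ)/def2-SVP in the gas phase. The blind forecast of 22.0 kcal/mol for the barrier in electronic energy above the reactant at its lowest located minimum at ωB97M-V/def2-TZVP//B3LYP-D3(BJ)/def2-SVP in the gas phase was 6.5 kcal/mol too low.

The count has a second possible start, on the path itself, and there the climb comes out as a barrier of 22.8 kcal/mol in electronic energy above the minimum at the reactant end of the path at ωB97M-V/def2-TZVP//B3LYP-D3(BJ)/def2-SVP in the gas phase.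

Next comes the method. Keeping the structures of the saddle point and of the minima on both sides as B3LYP-D3(BJ)/def2-SVP gave them, the barrier in electronic energy above the reactant at its lowest located minimum in the gas phase is 21.9 kcal/mol at B3LYP-D3(BJ)/def2-SVP, 25.6 kcal/mol at B3LYP/6-31G(d), 20.0 kcal/mol at PBE0-D3(BJ)/def2-SVP, 21.9 kcal/mol at PBE0-D3(BJ)/def2-TZVP and 28.5 kcal/mol at ωB97M-V/def2-TZVP. Step by step, in electronic energy in the gas phase, the change from B3LYP-D3(BJ)/def2-SVP to B3LYP/6-31G(d)//B3LYP-D3(BJ)/def2-SVP raises the barrier, counted from the reactant at its lowest located minimum, by 3.7 kcal/mol. Beside that comparison stands a second one: in electronic energy in the gas phase, the change from B3LYP-D3(BJ)/def2-SVP to PBE0-D3(BJ)/def2-SVP//B3LYP-D3(BJ)/def2-SVP lowers the barrier, counted from the reactant at its lowest located minimum, by 1.9 kcal/mol. The third comparison is this: in electronic energy in the gas phase, the change from B3LYP-D3(BJ)/def2-SVP to PBE0-D3(BJ)/def2-TZVP//B3LYP-D3(BJ)/def2-SVP moves the barrier, counted from the reactant at its lowest located minimum, by 0.0 kcal/mol, which counts as about the same.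

Solvent comes last. Going from the gas phase to a conductor-like polarizable continuum model of acetonitrile at B3LYP-D3(BJ)/def2-SVP, in electronic energy, moves the barrier, counted from the reactant at its lowest located minimum, by 0.7 kcal/mol, which counts as about the same, and going from the gas phase to the SMD (solvation model based on density) continuum model of acetonitrile at B3LYP-D3(BJ)/def2-SVP, in electronic energy, moves the barrier, counted from the reactant at its lowest located minimum, by 0.5 kcal/mol, which counts as about the same. Likewise, going from the gas phase to a conductor-like polarizable continuum model of toluene at B3LYP-D3(BJ)/def2-SVP, in electronic energy, moves the barrier, counted from the reactant at its lowest located minimum, by 0.4 kcal/mol, which counts as about the same, and going from the gas phase to the SMD (solvation model based on density) continuum model of toluene at B3LYP-D3(BJ)/def2-SVP, in electronic energy, moves the barrier, counted from the reactant at its lowest located minimum, by 0.1 kcal/mol, which counts as about the same.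

That leaves the place where the step leads. The path closes with a reaction energy of -2.8 kcal/mol in electronic energy between the minima at the two ends of the path at ωB97M-V/def2-TZVP//B3LYP-D3(BJ)/def2-SVP in the gas phase. The geometry's own method gives a reaction energy of -4.3 kcal/mol in electronic energy between the minima at the two ends of the path at B3LYP-D3(BJ)/def2-SVP in the gas phase. The step also has a reaction energy of 1.7 kcal/mol in electronic energy between the separate, relaxed molecules of the two sides at ωB97M-V/def2-TZVP//B3LYP-D3(BJ)/def2-SVP in the gas phase. The blind forecast of -6.0 kcal/mol for the reaction energy in electronic energy between the separate, relaxed molecules of the two sides at ωB97M-V/def2-TZVP//B3LYP-D3(BJ)/def2-SVP in the gas phase was 7.7 kcal/mol too low.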